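`C[CH2:3][OH:5].Clc1ccccc1[C:9](C1CC1)=[O:6]`

Trust nothing but the drawing to begin with. C3 carries a methyl group, the hydroxyl oxygen O5 and the hydrogen H3, and O5 carries H5. C9 is a carbonyl carbon: it is double-bonded to O6 and joined to a cyclopropyl ring and to a benzene ring that has chlorine on the carbon next to the point of attachment.

The whole change, with those labels, is `C[CH2:3][OH:5].Clc1ccccc1[C:9](C1CC1)=[O:6]>>C[CH:3]=[O:5].Clc1ccccc1[C@@H:9](C1CC1)[OH:6]`. As drawn, from left to right, this step is an uncatalysed transfer of two hydrogens from an alcohol to a carbonyl group. H3-C9 and H5-O6 form; H3-C3 and O5-H5 break. C3-O5 rises to a double bond, and C9-O6 drops to a single bond.

The forecaster reasoned that no acid, base or metal would organise the transfer. It reasoned that both hydrogens would have to move with only the weak polarization of the carbonyl to help. The forecaster expected the conjugated ring and the cyclopropyl group to make C9 less electrophilic than an aliphatic ketone carbon. The barrier should therefore be very high. The forecaster thought the shift of H5 between the two oxygens would be the easier motion. It expected O5-H5 to change before H5-O6, and it expected the heavier hydride motion of H3 to lag behind. The forecaster pictured a path in two stages through one transition state. That transition state was expected to stand at a central position along the path.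

Now the calculation. Here the level is B3LYP-D3(BJ)/def2-SVP in the gas phase, energies are told in electronic energy and a barrier is measured from the complex of the two partners, save where something else is named. The bond orders are of Wiberg's kind, in the IAO basis.

How far does H3 stand from C9, and H5 from O6? At 24% of the stretch of the path in which the bonds change, the electronic energy at B3LYP-D3(BJ)/def2-SVP in the gas phase is 16.9 kcal/mol above the complex of the two partners, with H3-C9 at 1.72 Å (bond order 0.10), H5-O6 at 1.50 Å (0.15), H3-C3 at 1.12 Å (0.83), O5-H5 at 0.98 Å (0.72).

Where does the transition state lie along the passage of H3 from C3 to C9? 48% of the stretch of the path in which the bonds change lies before the transition state. The blind forecast that the transition state would be central holds: judged by how far the bond changes have come at the transition state, 52% on average (under 40% early, over 60% late), the transition state is central; the per cent of the stretch says where it lies on the way, which is another measure. How do H3-C9, H5-O6, H3-C3 and O5-H5 compare at that saddle point? H3-C9, H5-O6, H3-C3 and O5-H5 are about equally far along at the transition state.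

And what does that transition state cost? The calculation assigns it a 35.6 kcal/mol barrier at ωB97M-V/def2-TZVP//B3LYP-D3(BJ)/def2-SVP in the gas phase, in electronic energy, above the complex of the two partners. Beside this stands a 31.2 kcal/mol barrier at B3LYP-D3(BJ)/def2-SVP in the gas phase, in electronic energy, above the complex of the two partners. The blind forecast of 45.0 kcal/mol for the barrier in electronic energy above the complex of the two partners at B3LYP-D3(BJ)/def2-SVP in the gas phase came out 13.8 kcal/mol too high.

Do H5-O6 and H3-C9 change in turn, or in concert? Along the path H5-O6 and H3-C9 change together. For the two bonds at H5, the blind forecast that O5-H5 would change before H5-O6 along the path stays open: the calculation does not settle it. As for the profile, the forecast that the path would run in two stages does not hold: the path runs in one stage.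

And what remains of H3-C3 and O5-H5 beyond the transition state? At 99% of the stretch of the path in which the bonds change, the electronic energy at B3LYP-D3(BJ)/def2-SVP in the gas phase is 15.1 kcal/mol above the complex of the two partners, with H3-C9 at 1.11 Å (bond order 0.86), H5-O6 at 0.98 Å (0.77), H3-C3 at 1.84 Å (0.06), O5-H5 at 1.68 Å (0.10). The point at 99% of that stretch is not the path's end: its energy stands 10.4 kcal/mol above the minimum at the product end of the path. The step carries a 4.7 kcal/mol reaction energy at B3LYP-D3(BJ)/def2-SVP in the gas phase, in electronic energy, between the minima at the two ends of the path.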